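Student: How does this five-membered ring shrink to a three-membered one in a single step, and how high is the climb?

Start with what the drawing shows. The reactant is `C[C:9]1=[CH:1]C[C:2](=O)[C@H:7]1O`, a ring of five carbons. C2 is the carbonyl carbon. On one side it is bonded to C7, which carries the hydroxyl group; on the other side it is bonded to an unlabelled methylene carbon, and that carbon is bonded to C1. C1 is a ring carbon with one hydrogen and a double bond to C9, and C9 carries the methyl group and closes the ring back to C7. The product is `C/[C:9]([CH:1]1C[C:2]1=O)=[CH:7]\O`. Here C2-C1 forms, so C2, the methylene carbon and C1 make a ring of three atoms that still holds the carbonyl group. C7-C2 breaks, which opens the old ring. C9-C1 drops to a single bond and C7-C9 rises to a double bond, so the hydroxyl group ends up on an alkene carbon. The reacting atoms C2, C7, C9 and C1 form a ring of four atoms at the transition state.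

What would one expect from these drawings alone? The forecaster reasoned that the small carbonyl ring in the product should make the step strongly uphill, and it reasoned that the transition state should therefore be late. The forecaster argued that the oxygen on C7 and the three-carbon unit C7, C9, C1 would stabilise the end that is left behind, so that C7-C2 should change before C2-C1. The forecaster pictured the acyl carbon as mostly detached when it crosses over, so the path was expected to run in two stages under one barrier. The forecaster judged that the barrier should lie above usual pericyclic values.

Now walk along the path. Two conventions come in here: the level is B3LYP-D3(BJ)/def2-SVP in the gas phase and the energies are given in electronic energy, unless something else is named; a barrier is counted from the minimum at the reactant end of the path. Also, the charges are IAO charges and the bond orders are of Wiberg's kind, in the IAO basis.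

Look at the two bonds of C2 near the reactant end: 3% into the stretch of the path in which the bonds change, the electronic energy at B3LYP-D3(BJ)/def2-SVP in the gas phase stands at 26.3 kcal/mol above the minimum at the reactant end of the path; C2-C1 is 2.26 Å long (bond order 0.04), C7-C2 is 1.67 Å long (0.86).

Next, where is the top? The calculation gives a barrier of 78.4 kcal/mol in electronic energy above the minimum at the reactant end of the path at B3LYP-D3(BJ)/def2-SVP in the gas phase. On the same geometries it gives a barrier of 82.5 kcal/mol in electronic energy above the minimum at the reactant end of the path at ωB97M-V/def2-TZVP//B3LYP-D3(BJ)/def2-SVP in the gas phase. On the height: the blind forecast of 52.0 kcal/mol for the barrier in electronic energy above the minimum at the reactant end of the path at B3LYP-D3(BJ)/def2-SVP in the gas phase came out 26.4 kcal/mol too low.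

As for its place along the way, the transition state comes at 66% of the stretch of the path in which the bonds change. On the position: the blind forecast that the transition state would be late does not hold: judged by how far the bond changes have come, the transition state is central.

Then ask how the two bonds of C2 share the change. For the bond being made, C2-C1 is half changed at 64% of the stretch of the path in which the bonds change, and for the bond being given up, C7-C2 is half changed at 59% of that stretch. On the sequence: the blind forecast that C7-C2 would change before C2-C1 along the path stays open: the calculation does not settle it. On the shape of the path: the forecast that the path would run in two stages does not hold: the path runs in one stage.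

Finally, look at the same two distances near the product end, where the three-membered ring is drawn closed: 98% into the stretch of the path in which the bonds change, the electronic energy at B3LYP-D3(BJ)/def2-SVP in the gas phase stands at 57.8 kcal/mol above the minimum at the reactant end of the path; C2-C1 is 1.54 Å long (bond order 0.90), C7-C2 is 2.41 Å long (0.05).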